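In `CCC(=O)/[CH:7]=[CH:8]/[O:2][CH2:5][CH:6]=[CH2:3]>>CCC(=O)[C@H:7]([CH2:3][CH:6]=[CH2:5])[CH:8]=[O:2]` one bond has to be made, C7-C3, and one has to be broken, O2-C5. The whole step turns on these two.

Which atoms lie between the two ends of the new bond? Read along the reactant from C7 and the chain runs through C8, O2, C5 and C6 to C3: six atoms in a row. The drawn double bonds stand at its two ends, C7-C8 at one and C6-C3 at the other, and the oxygen O2 stands inside the chain as an ether link.

What does each atom of the chain carry? C7 bears one hydrogen and the ketone group, whose carbonyl carbon is unlabelled and carries an ethyl group. C8 bears one hydrogen and O2. C5 is a methylene carbon, C6 a methine carbon and C3 a terminal methylene carbon.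

What becomes of the double bonds? C8-O2 rises to a double bond, which makes C8 an aldehyde carbon. C5-C6 rises to a double bond, which makes C5 the terminal methylene carbon of the new allyl group. C7-C8 drops to a single bond, and C6-C3 drops to a single bond. No bond of the ketone group changes in this step.

What does the product look like as drawn? C7 carries four different groups: a hydrogen, the ketone group, the aldehyde group and the allyl group, attached through C3. C7 is therefore a stereocentre, and the two carbonyl groups stand on this one carbon. Neither structure as drawn contains a ring.

What shape do the reacting atoms take between the two? At the saddle point they form a ring of six atoms, a chair, with the ketone carbonyl group s-cis to the reacting C7-C8 double bond.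

No structure was relaxed in a solvent: each number there rests on single points at the gas-phase geometries and is set against the gas phase; energies are electronic, at B3LYP-D3(BJ)/def2-SVP, the barrier counted from the minimum at the reactant end of the path; 0.5 kcal/mol or less counts as about the same.

The calculation gives this step a barrier of 28.0 kcal/mol in the gas phase.

Acetonitrile lowers the barrier by 0.9 kcal/mol in the conductor-like model and lowers it by 0.8 kcal/mol in SMD.

Toluene lowers the barrier by 0.5 kcal/mol in the conductor-like model and lowers it by 0.3 kcal/mol in SMD: both count as about the same as in the gas phase.

Acetonitrile and toluene leave the barrier about where the other does, 0.4 kcal/mol apart, both in the conductor-like model.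

By charge is meant the IAO charge.

The labelled atoms are the six of the chain, C7, C8, O2, C5, C6 and C3, and the bonds that change at them are C7-C3, O2-C5, C8-O2, C5-C6, C7-C8 and C6-C3.

At the transition state the labelled atoms bear 0.14 e more charge, signs aside, than at the reactant end of the path.

In every 100 steps computed alike whose labelled atoms bear over 0.10 e more charge, signs aside, at the transition state, acetonitrile in the conductor-like model lowers the barrier in 64, raises it in 16 and leaves it about the same in 20: this step belongs to the 64 with the lower barrier; in SMD acetonitrile lowers this step's barrier.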